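The forecaster's first thought on seeing the structures was that the ends of the two molecules should pair up according to their electrons. The reaction as drawn is `C/[N+:4]([CH2-:1])=[CH:9]/[C:5](C)=O.CN(C)[CH:8]=[CH2:2]>>CN(C)[C@H:8]1[C@@H:9]([C:5](C)=O)[N:4](C)[CH2:1][CH2:2]1`. As drawn, from left to right, this step is a 1,3-dipolar cycloaddition of an azomethine ylide to an alkene. Partner A is `[CH2-:1]/[N+:4](C)=[CH:9]\[C:5](C)=O`, which bears C1, N4, C5 and C9, and partner B is `[CH2:2]=[CH:8]N(C)C`, which bears C2 and C8. What can be read off the drawing? Two bonds form, C1-C2 and C9-C8. C9 carries the acetyl group, C8 carries the dimethylamino group, and C1 and C2 are bare methylene ends. The product holds a five-membered ring.

Which end should bond to which, and how tightly? The forecaster reasoned that the lone pair of the dimethylamino group would push electron density onto C2. It expected the acetyl group to pull charge away from C9, and it expected the negative charge of the ylide to sit mainly at C1, probably mistakenly, since in such an ylide that charge lies mainly on the acetyl oxygen and C9. To the forecaster the natural pairing was C2 with C1, where the large orbital lobes of the two partners should meet. It concluded that C1-C2 would be well advanced at the transition state. The forecaster judged that C9-C8 would have weaker overlap and should stay long. The forecaster argued that the acetyl group would stabilise the ylide and that such a dipole would pair imperfectly with the alkene. It expected that mismatch to show in the barrier, and it expected the step to stay facile all the same. It expected an early transition state.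

What has to be known next is the geometry of the saddle point itself. The calculation locates it with a single imaginary frequency of 249i cm-1. Does that mode really belong to this reaction? C1-C2 makes up 93% of the stretching of the two forming bonds in the imaginary mode, and C9-C8 makes up 7% of the stretching of the two forming bonds in the imaginary mode. How far apart do C1 and C2 stand there? The optimised structure has a C1-C2 distance of 2.11 Å at the transition state. The forecast of 2.15 Å for C1-C2 turned out 0.04 Å too long, which counts as a hit. The same test goes to the other pair of carbons. Here the structure has a C9-C8 distance of 3.15 Å. The forecast of 2.65 Å for C9-C8 turned out 0.50 Å too short.

Does a distance say how much bonding exists? By bond order is meant the Wiberg bond order in the IAO basis, by charge the IAO charge, at B3LYP-D3(BJ)/def2-SVP. At the saddle point the two new bonds carry a bond order of 0.42 for C1-C2 at the transition state and a bond order of 0.09 for C9-C8. What of the bonds already present? The same structure has a bond order of 1.43 for C8-C2, a bond order of 1.34 for C1-N4 and a bond order of 1.35 for C9-C5. How far has each new bond travelled? C1-C2 stands at 41% of its change in bond order, and C9-C8 stands at 9% of its change in bond order. On average the two forming bonds stand at 25% of their change in bond order. Where, then, does the saddle point sit on the path? The blind forecast that the transition state would be early holds: the saddle point is early. Does a minimum hide between the two bond formations? The path runs in two stages through a single transition state, with no minimum between them.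

What does it cost to bring the partners into this shape? Here the level is ωB97M-V/def2-TZVP//B3LYP-D3(BJ)/def2-SVP in the gas phase, energies are told in electronic energy and a barrier is measured from the separated molecules, save where something else is named. Partner A needs 8.3 kcal/mol of electronic energy to distort partner A into its transition-state shape at B3LYP-D3(BJ)/def2-SVP in the gas phase. Partner B needs 6.0 kcal/mol of electronic energy to distort partner B into its transition-state shape at B3LYP-D3(BJ)/def2-SVP in the gas phase. What holds the distorted partners at that point? They meet with an electronic interaction energy of -17.5 kcal/mol between the two distorted partners at the transition state at B3LYP-D3(BJ)/def2-SVP in the gas phase. And how does the whole step end? The calculation finds a reaction energy of -51.1 kcal/mol in electronic energy between the separate, relaxed molecules of the two sides at ωB97M-V/def2-TZVP//B3LYP-D3(BJ)/def2-SVP in the gas phase. Now the last question: how high is the climb? Over the saddle point the path has a barrier that comes to 2.6 kcal/mol in electronic energy above the separated molecules at ωB97M-V/def2-TZVP//B3LYP-D3(BJ)/def2-SVP in the gas phase. The blind forecast of 12.0 kcal/mol for the barrier in electronic energy above the separated molecules at ωB97M-V/def2-TZVP//B3LYP-D3(BJ)/def2-SVP in the gas phase turned out 9.4 kcal/mol too high.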